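`CC[C:9]1=[CH:3][CH:8]=[CH:1]C1.C[N:6]=[CH2:5]`

Two bonds have to be made in this step: C9-C5 forms and C1-N6 forms. No bond of the drawn structures breaks outright. Within the ring of `CC[C:9]1=[CH:3][CH:8]=[CH:1]C1`, C9-C3 drops to a single bond, C8-C1 drops to a single bond, and C3-C8 rises to a double bond. In the imine `[CH2:5]=[N:6]C`, C5-N6 drops to a single bond. The labelled equation is `CC[C:9]1=[CH:3][CH:8]=[CH:1]C1.C[N:6]=[CH2:5]>>CC[C@@:9]12C[C@@H:1]([CH:8]=[CH:3]1)[N:6](C)[CH2:5]2`. C9 carries the ethyl group and C1 a hydrogen; N6 carries the methyl group and C5 is a methylene end. At the transition state the reacting atoms form a ring of six atoms, and the arrangement treated is the endo one. The product `CC[C@:9]12[CH:3]=[CH:8][C@H:1](C1)[N:6](C)[CH2:5]2` is bicyclic, with N6 and C5 as neighbours in the new bridge.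

How high is the barrier of this one saddle point? And which number is meant when the barrier is quoted: how does it change from one kind of energy to the next? A convention has to be fixed at this point: what follows is electronic energy at ωB97M-V/def2-TZVP on geometries from B3LYP-D3(BJ)/def2-SVP in the gas phase wherever nothing else is named, with each barrier counted from the separated molecules.

On that footing the calculation finds a barrier in electronic energy above the separated molecules at ωB97M-V/def2-TZVP//B3LYP-D3(BJ)/def2-SVP in the gas phase that comes to 20.6 kcal/mol. The vibrational ground state of each species comes next, and going from electronic energy to electronic energy with zero-point energy at B3LYP-D3(BJ)/def2-SVP in the gas phase raises the barrier, counted from the separated molecules, by 2.3 kcal/mol. Quoted in that form, the same saddle point has a barrier in electronic energy with zero-point energy above the separated molecules at ωB97M-V/def2-TZVP//B3LYP-D3(BJ)/def2-SVP in the gas phase that comes to 22.9 kcal/mol. With the thermal terms included, the computed value is a barrier in enthalpy above the separated molecules at ωB97M-V/def2-TZVP//B3LYP-D3(BJ)/def2-SVP in the gas phase that comes to 21.8 kcal/mol.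

The step to free energy is the next one to examine. According to the frequency calculation, going from electronic energy to free energy (harmonic, 1 atm) at B3LYP-D3(BJ)/def2-SVP in the gas phase raises the barrier, counted from the separated molecules, by 15.3 kcal/mol. The resulting figure is a barrier in free energy (harmonic, 1 atm) above the separated molecules at ωB97M-V/def2-TZVP//B3LYP-D3(BJ)/def2-SVP in the gas phase that comes to 35.9 kcal/mol.

A free energy also depends on the reference concentration to which it refers. The standard state customary for a dissolved species is a concentration of one mole per litre, whereas that of a gas is a pressure of one atmosphere. Referred to the former, the saddle point has a barrier in free energy (harmonic, 1 M) above the separated molecules at ωB97M-V/def2-TZVP//B3LYP-D3(BJ)/def2-SVP in the gas phase that comes to 34.0 kcal/mol.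

What remains is the treatment of the low vibrational modes. With the corrected treatment and the molar reference, the value is a barrier in free energy (low modes after Grimme, 1 M) above the separated molecules at ωB97M-V/def2-TZVP//B3LYP-D3(BJ)/def2-SVP in the gas phase that comes to 34.2 kcal/mol. With the same treatment and the pressure reference, the calculation returns a barrier in free energy (low modes after Grimme, 1 atm) above the separated molecules at ωB97M-V/def2-TZVP//B3LYP-D3(BJ)/def2-SVP in the gas phase that comes to 36.1 kcal/mol.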